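`C[Si](C)(C)C[C:4](/[CH:1]=[CH:3]\[CH:5]=[CH2:8])=[CH2:9]`

The question is which bonds change, and between which atoms, in the reaction below, what its barrier comes to in two kinds of calculation, and what to allow for on a next step of the same class.

As drawn, a trimethylsilylmethyl group sits on C4, and the other reacting atoms carry hydrogen alone: `C[Si](C)(C)C[C:4](/[CH:1]=[CH:3]\[CH:5]=[CH2:8])=[CH2:9]>>C[Si](C)(C)C[C:4]1=[CH:1][CH:3]=[CH:5][CH2:8][CH2:9]1`. The step drawn here, read from left to right, is a 6 pi electrocyclic ring closure.

The reactant, `[CH2:8]=[CH:5]/[CH:3]=[CH:1]\[C:4](=[CH2:9])C[Si](C)(C)C`, is an open chain of six carbon atoms in the sequence C9, C4, C1, C3, C5, C8, with three double bonds along it: C4-C9, C3-C1 and C8-C5. The middle one of these, C3-C1, is drawn as a cis double bond. C8 and C9 are methylene ends with two hydrogens each, while C1, C3 and C5 bear one hydrogen each. C4 bears no hydrogen; its third neighbour is the methylene carbon of the side group, and that carbon links it to a silicon atom with three methyl groups. No bond of this side group changes.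

One bond forms: C8-C9, a new carbon-carbon single bond between the two methylene ends. Every other change lies in a bond that is present on both sides. C4-C9 drops to a single bond, C3-C1 drops to a single bond, and C8-C5 drops to a single bond. C1-C4 rises to a double bond, and C5-C3 rises to a double bond.

The product, `C[Si](C)(C)C[C:4]1=[CH:1][CH:3]=[CH:5][CH2:8][CH2:9]1`, is a six-membered carbon ring with two double bonds, and the trimethylsilylmethyl group stands on its C4.

On geometries from B3LYP-D3(BJ)/def2-SVP throughout: electronic energies in the gas phase, with barriers from the reactant at its lowest located minimum.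

This step's barrier is 23.4 kcal/mol at B3LYP-D3(BJ)/def2-SVP and 24.6 kcal/mol at B3LYP-D3(BJ)/def2-TZVP: it moves by +1.2 kcal/mol.

Eight of ten of the 171 steps of its class computed alike show a move between +0.1 kcal/mol and +1.0 kcal/mol, with a median of +0.6 kcal/mol: this step lies over the upper end of that span.

In eight of ten or more of these steps the class's median, added to the barrier at B3LYP-D3(BJ)/def2-SVP, gave the barrier at B3LYP-D3(BJ)/def2-TZVP to within 0.5 kcal/mol: on a next step of the class computed alike allow for that much.

For this step the sum did not come within the allowance: 24.0 kcal/mol, 0.6 kcal/mol from its barrier at B3LYP-D3(BJ)/def2-TZVP.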